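Which bonds change in `C/[C:7](=[CH:1]/[C:5](c1cc(F)cc(F)c1)=[O:6])[O:3][SiH3:8]>>C[C:7](/[CH:1]=[C:5](/c1cc(F)cc(F)c1)[O:6][SiH3:8])=[O:3]`, and what can be said of the barrier of this step?

One bond forms, O6-Si8, and one bond breaks, O3-Si8. The step drawn here, read from left to right, is a 1,5-shift of a silyl group between the two oxygens of a silyl enol ether of a 1,3-dicarbonyl compound.

Let us read the reactant `C/[C:7](=[CH:1]/[C:5](=[O:6])c1cc(F)cc(F)c1)[O:3][SiH3:8]` outward from the silicon. Si8 carries three hydrogens and one oxygen, O3. O3 is joined to C7, and C7 also bears a methyl group. C7 is double-bonded to C1, which carries one hydrogen. C1 is joined by a single bond to C5. C5 is a carbonyl carbon: it holds O6 by a double bond and bears an aryl group, a six-membered benzene ring with two fluorine atoms, both meta to the ring carbon joined to C5. O6 is bonded to C5 alone. The chain O3, C7, C1, C5, O6 links the two oxygens through three carbons, and Si8 passes from one end of that chain to the other.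

Four further bonds change in the same step, and the drawn structures show each of them. C5-C1 rises to a double bond, and C7-O3 rises to a double bond. O6-C5 drops to a single bond, and C1-C7 drops to a single bond.

What is new in the product `C[C:7](=[O:3])/[CH:1]=[C:5](\[O:6][SiH3:8])c1cc(F)cc(F)c1` is the silyl group on O6, a carbonyl group at C7 beside the methyl group, and a carbon-carbon double bond between C1 and C5, with C5 now bearing O6 as a silyl ether oxygen next to the aryl group.

Barriers from the reactant at its lowest located minimum, in electronic energy, in the gas phase, on geometries optimised at B3LYP-D3(BJ)/def2-SVP. This step's barrier reads 5.4 kcal/mol at M06-2X/def2-TZVP and 4.9 kcal/mol at ωB97M-V/def2-TZVP, a move by -0.5 kcal/mol. Of its class 100 steps are computed alike: for them that move has a median of -1.3 kcal/mol, and eight of ten lie between -1.8 kcal/mol and -0.6 kcal/mol: this step lies over the upper end of that span. A next step of this class computed alike: its barrier at M06-2X/def2-TZVP plus the class's median, give or take 0.7 kcal/mol, is what to expect at ωB97M-V/def2-TZVP: it held in eight of ten or more of these steps. For this step the sum did not come within the allowance: 4.1 kcal/mol, 0.8 kcal/mol from its barrier at ωB97M-V/def2-TZVP; taken as it is, the barrier at M06-2X/def2-TZVP misses that at ωB97M-V/def2-TZVP by 0.5 kcal/mol; this step is one of the 100 steps counted.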